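The forecaster thought at once of a ring closure between a four-carbon chain and a two-carbon double bond. The whole change, with labels on the reacting atoms, is `C/[CH:2]=[CH:4]/[CH:5]=[CH:6]/Cl.N#C[CH:3]=[CH2:9]>>C[C@@H:2]1[CH:4]=[CH:5][C@H:6](Cl)[CH2:9][C@H:3]1C#N`. To fix the names, partner A is `C/[CH:2]=[CH:4]/[CH:5]=[CH:6]/Cl`, which bears C2, C4, C5 and C6, and partner B is `[CH2:9]=[CH:3]C#N`, which bears C3 and C9. As drawn, C2 carries a methyl group and C6 a chlorine, C3 carries the cyano group, and C9 is a plain methylene end. C2-C3 forms and C6-C9 forms, which closes a six-membered ring in the product.

The forecaster reasoned that the two ends of the chain are not alike. It reasoned that the methyl group would feed some electron density to C2 and take up room there. It thought that the chlorine on C6 would pull through the single bond, give back through the pi system, and ask for less room. On the other molecule the cyano group was expected to draw electron density away from C3 and to stand in the way of an approach to that carbon. The forecaster concluded that C2-C3 should be the longer of the two new contacts at the saddle point and that C6-C9 should be the shorter one.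

For the height of the climb, the forecaster argued that the cyano group would make the addition easier than that of a plain alkene. It thought that the chlorine at the chain's end, the meeting of methyl and cyano groups at C2-C3 and the exo arrangement would each add to the cost. The forecaster judged that the new bonds would still be long and the four-carbon chain little bent at the top, so it expected an early transition state.

Now to the optimised saddle point, where the reacting atoms form a ring of six atoms in the exo arrangement. The motion that carries the system over the top appears as a single imaginary frequency of 478i cm-1. On the methyl and cyano side, the structure has C2-C3 measuring 2.42 Å at the transition state. The forecast of 2.42 Å for C2-C3 came out exactly right, which counts as a hit. On the chlorine and methylene side, the same structure has C6-C9 measuring 2.10 Å. As to that second contact, the forecast of 2.18 Å for C6-C9 came out 0.08 Å too long, which counts as a hit. For scale, the finished ring shows C2-C3 measuring 1.56 Å at the product end of the path and C6-C9 measuring 1.54 Å.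

What does it cost to get there? A word on conventions comes here: what follows is electronic energy at ωB97M-V/def2-TZVP on geometries from B3LYP-D3(BJ)/def2-SVP in the gas phase wherever nothing else is named, with each barrier counted from the separated molecules. The price can be split between the two molecules, and the 19.8 kcal/mol of electronic energy to distort partner A, the 9.2 kcal/mol of electronic energy to distort partner B and the electronic interaction energy of -17.3 kcal/mol between them add up to the barrier of 11.7 kcal/mol in electronic energy above the separated molecules at B3LYP-D3(BJ)/def2-SVP in the gas phase. A surrounding medium can be tried on the same geometry, and going from the gas phase to the SMD (solvation model based on density) continuum model of acetonitrile at B3LYP-D3(BJ)/def2-SVP, in electronic energy, moves the barrier, counted from the separated molecules, by 0.1 kcal/mol, which counts as about the same. The choice of method is worth a look as well. One of the other methods yields a barrier of 14.3 kcal/mol in electronic energy above the separated molecules at M06-2X/6-31G(d)//B3LYP-D3(BJ)/def2-SVP in the gas phase. The value to set against the estimate is a barrier of 18.2 kcal/mol in electronic energy above the separated molecules at ωB97M-V/def2-TZVP//B3LYP-D3(BJ)/def2-SVP in the gas phase. The blind forecast of 20.5 kcal/mol for the barrier in electronic energy above the separated molecules at ωB97M-V/def2-TZVP//B3LYP-D3(BJ)/def2-SVP in the gas phase came out 2.3 kcal/mol too high. Beyond the top, the ring closure ends with a reaction energy in electronic energy between the separate, relaxed molecules of the two sides at ωB97M-V/def2-TZVP//B3LYP-D3(BJ)/def2-SVP in the gas phase that comes to -46.2 kcal/mol.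

The remaining question is where on the way from two molecules to one ring the saddle point stands. For the terms, by bond order is meant the Wiberg bond order in the IAO basis, by charge the IAO charge, at B3LYP-D3(BJ)/def2-SVP. Electron count between the molecules is one marker, and partner A has given up 0.12 e of charge at the transition state. The new bonds are the other marker, and on average the two forming bonds stand at 36% of their change in bond order at the transition state. Regarding the place of the top on the path, the blind forecast that the transition state would be early holds: the saddle point is early.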